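Let us take this case the way the forecaster met it. The forecaster could see the structures and the bonds that change, along with the level, the medium and the question; it could see no number of the calculation. You get the same view now, the step as drawn: `FC(F)[C:4](CCC/[CH:1]=[CH:9]/[CH:8]=[CH2:6])=[CH2:3]>>FC(F)[C@@:4]12CCC[C@@H:1]1[CH:9]=[CH:8][CH2:6][CH2:3]2`. As drawn, from left to right, this step is an intramolecular Diels-Alder reaction.

What can you read off these structures? C1, C9, C8 and C6 make up a diene at the end of the chain. C4 and C3 make up an alkene, and C4 carries the difluoromethyl group. Three methylene groups link C4 to C1, and that chain is the tether. Which bonds must change? Two bonds form, C6-C3 and C1-C4. C8-C9 rises to a double bond. C6-C8, C9-C1 and C3-C4 each drop to a single bond. Follow the new ring in the product and you pass C1, C9, C8, C6, C3, C4 and come back to C1. As drawn, the product has a six-membered ring fused to a five-membered ring. C4 ends up as a quaternary carbon.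

So how high should the barrier be? The forecaster thought the difluoromethyl group would activate the alkene only mildly. It expected some help from the tether as well. Closing the five-membered ring and building the quaternary carbon should cost something in the other direction. The forecaster concluded with one figure for the barrier.

What about the two new bonds at the transition state? The forecaster reasoned that C1-C4 would be the longer one, since it must create the quaternary centre between two substituted carbons. It expected C6-C3 to be shorter, since that bond joins two terminal methylene carbons and should approach more freely. And what should the transition state look like as a whole? The forecaster pictured the diene as still largely intact. It concluded that the geometry would lie between reactant and product, close to neither, and it called the transition state central.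

Now you can turn to the calculation, and you start with the height of the climb. For the energies, unless something else is named, barriers are counted from the reactant at its lowest located minimum and given in electronic energy with zero-point energy, in the gas phase, at ωB97M-V/def2-TZVP//B3LYP-D3(BJ)/def2-SVP. This step comes with a barrier that comes to 28.1 kcal/mol in electronic energy with zero-point energy above the reactant at its lowest located minimum at ωB97M-V/def2-TZVP//B3LYP-D3(BJ)/def2-SVP in the gas phase. The blind forecast of 27.0 kcal/mol for the barrier in electronic energy with zero-point energy above the reactant at its lowest located minimum at ωB97M-V/def2-TZVP//B3LYP-D3(BJ)/def2-SVP in the gas phase was 1.1 kcal/mol too low, which counts as a hit.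

And where does the step end up? Overall it carries a reaction energy of -35.7 kcal/mol in electronic energy with zero-point energy between the reactant and the product, each at its lowest located minimum at ωB97M-V/def2-TZVP//B3LYP-D3(BJ)/def2-SVP in the gas phase. What lies between the two ends of the path? The path has a single stage.

Go next to the saddle point itself and take the two new bonds one at a time. The optimised structure has C6-C3 at 2.17 Å at the transition state. The forecast of 2.18 Å for C6-C3 was 0.01 Å too long, which counts as a hit. Its partner stands at C1-C4 at 2.36 Å. The forecast of 2.32 Å for C1-C4 was 0.04 Å too short, which counts as a hit. For scale, the path closes with C6-C3 at 1.53 Å at the product end of the path and C1-C4 at 1.56 Å.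

Lengths alone give you one measure. How far have the bonds come in electronic terms? By bond order is meant the Wiberg bond order in the IAO basis, by charge the IAO charge, at B3LYP-D3(BJ)/def2-SVP. The saddle point has C6-C3 with a bond order of 0.40 at the transition state and C1-C4 with a bond order of 0.28. What about the old framework? Along the diene chain you find C8-C9 with a bond order of 1.37, C6-C8 with a bond order of 1.49 and C9-C1 with a bond order of 1.52. The alkene contributes C3-C4 with a bond order of 1.49.

Put these on a scale that runs from reactant to product. C6-C3 has made 40% of its change in bond order, and C1-C4 has made 29% of its change in bond order. The pair of new bonds shows a synchronicity of 0.85 at the transition state. On average the two forming bonds stand at 35% of their change in bond order at the transition state. The blind forecast that the transition state would be central does not hold: the transition state is early.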